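In `FC(F)(F)c1cccc([C:5]#[N+:9][O-:6])c1.FC(F)(F)[C:3]#[CH:4]>>FC(F)(F)c1cccc(-[c:5]2[n:9][o:6][c:3](C(F)(F)F)[cH:4]2)c1`, the aryl ring on C5 bears a trifluoromethyl group at its meta position, and C5 is joined to N9 and through it to O6. N9 carries a formal positive charge and O6 a formal negative charge. On the other molecule, C3 carries a second trifluoromethyl group, while C4 is the terminal carbon and carries one hydrogen. As drawn, from left to right, this step is a 1,3-dipolar cycloaddition of a nitrile oxide to an alkyne. Partner A is `[O-:6][N+:9]#[C:5]c1cccc(C(F)(F)F)c1`, which bears C5, O6 and N9, and partner B is `[CH:4]#[C:3]C(F)(F)F`, which bears C3 and C4. Two bonds form, C5-C4 and O6-C3. The drawn product holds a ring of five atoms: C5, N9, O6, C3 and C4.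

The forecaster reasoned that both partners carried electron-withdrawing groups. The forecaster judged the electronic match to be less than ideal, and it expected the alkyne to have to bend both substituents out of line. Both points should push the barrier up. The forecaster expected C5-C4 to be further along than O6-C3 at the transition state. It mistook C5 for the more nucleophilic end of the dipole, which in a nitrile oxide is the oxygen, and reasoned that C4 would be the more electrophilic alkyne carbon. The trifluoromethyl group on C3 was thought to reinforce attack at C4. The forecaster expected O6-C3 to be the longer of the two distances, and it reasoned that the carbon-oxygen bond would also be the shorter one in the product.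

How long are the two forming bonds at the saddle point? The optimised structure, which has a single imaginary frequency of 413i cm-1, shows C5-C4 at 2.23 Å and O6-C3 at 2.30 Å at the transition state. The forecast of 2.20 Å for C5-C4 was 0.03 Å too short, which counts as a hit. For the carbon-oxygen contact, the forecast of 2.45 Å for O6-C3 was 0.15 Å too long, which counts as a hit. The new ring has C5-C4 measuring 1.44 Å at the product end of the path and O6-C3 measuring 1.34 Å.

The bond orders are of Wiberg's kind, in the IAO basis and the charges are IAO charges, at B3LYP-D3(BJ)/def2-SVP. How far has each new bond come? The saddle point holds a C5-C4 bond order of 0.26 at the transition state and an O6-C3 bond order of 0.19. C5-C4 has covered 21% of the way to its product bond order, and O6-C3 has covered 17% of the way to its product bond order. The blind forecast that C5-C4 would be further along than O6-C3 at the transition state stays open: the calculation does not settle it. The pair shows a synchronicity of 0.88 at the transition state. The two forming bonds have made 19% of their change in bond order on average at the transition state, and the transition state is early. Along the path the bonds change in one stage. What of the bonds present from the start? The same structure has an N9-O6 bond order of 1.45 at the transition state, a C5-N9 bond order of 2.09 and a C4-C3 bond order of 2.62.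

Which partner gives electrons? Partner A has given up 0.05 e of charge at the transition state, and partner B has taken up 0.05 e of charge at the transition state. On the frontier orbitals, the gap from the HOMO of partner B to the LUMO of partner A at B3LYP-D3(BJ)/def2-SVP, 6.9 eV, is larger than the gap from the HOMO of partner A to the LUMO of partner B at B3LYP-D3(BJ)/def2-SVP, 6.5 eV.

Now the energies. Energies are given in enthalpy at ωB97M-V/def2-TZVP//B3LYP-D3(BJ)/def2-SVP in the gas phase and a barrier is counted from the separated molecules, unless something else is named. What does it cost in electronic energy to bend each partner into shape, and what comes back from their contact? The 15.5 kcal/mol of electronic energy to distort partner A, the 6.0 kcal/mol of electronic energy to distort partner B and the electronic interaction energy of -12.4 kcal/mol between them add up to the barrier of 9.1 kcal/mol in electronic energy above the separated molecules at B3LYP-D3(BJ)/def2-SVP in the gas phase. How high is the climb in enthalpy? The calculation arrives at a barrier of 13.0 kcal/mol above the separated molecules, in enthalpy at ωB97M-V/def2-TZVP//B3LYP-D3(BJ)/def2-SVP in the gas phase. The blind forecast of 13.0 kcal/mol for the barrier in enthalpy above the separated molecules at ωB97M-V/def2-TZVP//B3LYP-D3(BJ)/def2-SVP in the gas phase was exactly right, which counts as a hit. Where does the step end? The isolated ring product lies at the close of the path, with a reaction energy that comes to -83.9 kcal/mol between the separate, relaxed molecules of the two sides, in enthalpy at ωB97M-V/def2-TZVP//B3LYP-D3(BJ)/def2-SVP in the gas phase.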